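`CC(=O)O[C:7](/[CH:5]=[N:3]/C)=[N+:2]=[N-:6]>>CC(=O)O[c:7]1[cH:5][n:3](C)[n:6][n:2]1`

`C/[N:3]=[CH:5]/[CH:7]=[N+:2]=[N-:6]>>C[n:3]1[cH:5][cH:7][n:2][n:6]1`

As drawn, from left to right, either reaction is a ring closure of an alpha-diazoimine to a 1,2,3-triazole.

The single change between the two structures lies on C7: the acetoxy member carries an acetoxy group there, bound through its ester oxygen, and the hydrogen member carries a hydrogen atom. All other atoms are the same in both. Each reactant is an open chain. A methyl group stands on the imine nitrogen N3, N3 is double-bonded to C5, C5 is single-bonded to C7, and C7 carries the diazo unit, with N2 as its positively charged inner nitrogen and N6 as its negatively charged terminal nitrogen. In both reactions the chain closes through one new bond, N3-N6, and no bond breaks. With the ring written in localised bonds, C5-C7 rises to a double bond, and N3-C5 and N2-C7 each drop to a single bond. The changed group stands apart from the new bond: C7 lies two bonds from N3 through C5 and two bonds from N6 through N2. Each product is a five-membered ring of three nitrogen atoms and two carbon atoms. Its atoms run N3, N6, N2, C7, C5, with the methyl group on N3 and a hydrogen atom on C5; C7 keeps the acetoxy group in the acetoxy member and its hydrogen atom in the hydrogen member.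

The energies at both levels rest on the geometries optimised at B3LYP-D3(BJ)/def2-SVP; the two barriers have one kind of zero: the reactant at its lowest located minimum; the kind of energy and the medium stay the same throughout: electronic energy, in the gas phase; at 1.0 kcal/mol or less a gap counts as too close to call.

At M06-2X/def2-TZVP one finds a barrier of 10.9 kcal/mol for the acetoxy member and of 12.2 kcal/mol for the hydrogen member: the two lie 1.3 kcal/mol apart, and the acetoxy member has the lower barrier.

The acetoxy member comes to a barrier of 8.8 kcal/mol at ωB97M-V/def2-TZVP, the hydrogen member to one of 9.7 kcal/mol; at 0.9 kcal/mol apart the two are too close to call.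

Set against M06-2X/def2-TZVP, ωB97M-V/def2-TZVP moves the acetoxy member's barrier by -2.1 kcal/mol and the hydrogen member's by -2.5 kcal/mol; with its sign, as the hydrogen member's barrier less the acetoxy member's, the gap reads +1.3 kcal/mol and then +0.9 kcal/mol: a move of 0.4 kcal/mol.

Taking the counted pairs of the class together, 31 pairs of 31 reactions, a barrier's move has a median size of 2.5 kcal/mol, a gap's move one of 0.5 kcal/mol, and eight of ten gaps move by no more than 0.8 kcal/mol; of the 18 pairs whose gap is called at M06-2X/def2-TZVP, the order is kept at ωB97M-V/def2-TZVP by 14, turned round by none and too close to call for 4; the count holds this pair too.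

For a further pair of this class, the gap at ωB97M-V/def2-TZVP is usually found within 0.8 kcal/mol of the gap at M06-2X/def2-TZVP; the barriers themselves move at least twice as far: 2.5 kcal/mol in the median against 0.5 kcal/mol; the 0.8 kcal/mol comes from the spread of the gaps' moves and holds nothing of the error of either level.

This pair's gap moves by 0.4 kcal/mol, within the 0.8 kcal/mol that eight of ten keep; the order of the two is called at M06-2X/def2-TZVP and too close to call at ωB97M-V/def2-TZVP.

How often such an estimate holds was counted on some computed cases of the class; for further cases it may hold less often.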